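Let me read the drawing: `C/[CH:2]=[CH:7]/[CH:3]=[CH2:8].N#Cc1cccc([CH:5]=[O:1])c1>>C[C@@H:2]1[CH:7]=[CH:3][CH2:8][O:1][C@H:5]1c1cccc(C#N)c1`. The chain of the diene runs C2, C7, C3, C8. Its end C2 carries a methyl group. Its other end, C8, is a methylene end. The aldehyde carbon C5 carries a benzene ring, and that ring has a cyano group meta to C5. O1 is the aldehyde oxygen, and its only neighbour is C5.

As drawn, from left to right, this step is a hetero-Diels-Alder reaction of a diene with a heterodienophile.

Two bonds form: C2-C5 and C8-O1. C7-C3 rises to a double bond. C2-C7 drops to a single bond, C3-C8 drops to a single bond, and C5-O1 drops to a single bond. In the product C2 and C5 are neighbours, so the methyl group and the benzene ring stand on adjacent ring carbons.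

The saddle point and the minima on both sides were optimised at B3LYP-D3(BJ)/def2-SVP, in the gas phase. The transition state is exo, and its reacting atoms form a ring of six atoms. Every other level is a single point on those geometries.

What do I need to ask? How high is this barrier at each level? What does the dispersion term do to it? What happens at a level whose name differs in both functional and basis set? And what is the reaction energy at each level?

Unless the sentence names something else, read every energy as electronic energy at B3LYP-D3(BJ)/def2-SVP in the gas phase and every barrier as measured from the separated molecules.

I take the shifts now, counted from the level of the geometry. The dispersion term comes first. At B3LYP-D3(BJ)/def2-SVP, in electronic energy, the D3(BJ) dispersion term lowers the barrier, counted from the separated molecules, by 10.0 kcal/mol. Then my second shift. From B3LYP-D3(BJ)/def2-SVP to PBE0-D3(BJ)/def2-TZVP//B3LYP-D3(BJ)/def2-SVP the barrier, counted from the separated molecules, moves by 0.4 kcal/mol: the two values count as about the same; both barriers are in electronic energy in the gas phase.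

Now the barriers themselves, in that order. I begin from the level of the geometry, where the saddle point has a barrier that comes to 21.0 kcal/mol above the separated molecules, in electronic energy at B3LYP-D3(BJ)/def2-SVP in the gas phase. Next in line stands a barrier that comes to 31.0 kcal/mol above the separated molecules, in electronic energy at B3LYP/def2-SVP//B3LYP-D3(BJ)/def2-SVP in the gas phase. The third entry in my notes is a barrier that comes to 21.4 kcal/mol above the separated molecules, in electronic energy at PBE0-D3(BJ)/def2-TZVP//B3LYP-D3(BJ)/def2-SVP in the gas phase.

One end of the path remains. What separates the product from the two reactants? The step carries a -21.8 kcal/mol reaction energy between the separate, relaxed molecules of the two sides, in electronic energy at B3LYP-D3(BJ)/def2-SVP in the gas phase. Next in line stands a -13.5 kcal/mol reaction energy between the separate, relaxed molecules of the two sides, in electronic energy at B3LYP/def2-SVP//B3LYP-D3(BJ)/def2-SVP in the gas phase. My notes close with a -25.9 kcal/mol reaction energy between the separate, relaxed molecules of the two sides, in electronic energy at PBE0-D3(BJ)/def2-TZVP//B3LYP-D3(BJ)/def2-SVP in the gas phase.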